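The bonds to be made and broken stand in the reaction `[H]/N=C1/[C@@H]2C[C@@H:3]2[CH2:1][O:6]1>>[H]/N=C(/C1C[CH2:3]1)[O+:6]=[CH-:1]`: C3-H1 forms, C1-H1 and C1-C3 break, and O6-C1 rises to a double bond. A class means here the same pattern of bonds that form, break or change their order, between the same elements; its members are steps of two public data sets, computed anew. The reactant `[H]/N=C1\[O:6][CH2:1][C@H:3]2C[C@@H]12` is a neutral bicyclic molecule. A five-membered ring containing one oxygen shares one carbon-carbon bond with a three-membered ring of carbons. The five-membered ring carries an exocyclic imine group, whose nitrogen bears one hydrogen. Within that ring, O6 links the imine carbon to C1, a methylene carbon that bears H1 and a second hydrogen. C1 is joined to C3, a ring-fusion carbon that bears one hydrogen. The other ring-fusion carbon also bears one hydrogen and is bonded to the imine carbon, and an unlabelled methylene group completes the three-membered ring. C1 is common to both bonds that break, C3 is common to C1-C3 and C3-H1, and H1 passes from C1 to C3. At the saddle point C1, C3 and H1 form a ring of three atoms, and O6-C1 lies outside it. The product `[H]/N=C(\[O+:6]=[CH-:1])C1C[CH2:3]1` has the three-membered ring and an open chain in place of the five-membered ring. C3 is now a methylene carbon bearing the former H1 and a second hydrogen. C1 is now a terminal carbon with one hydrogen and a formal negative charge, and O6, doubly bonded to C1, bears a formal positive charge. Barriers from the minimum at the reactant end of the path, in electronic energy, in the gas phase, on geometries optimised at B3LYP-D3(BJ)/def2-SVP. Between M06-2X/def2-TZVP and ωB97M-V/def2-TZVP this step's barrier moves by -0.7 kcal/mol: from 93.2 kcal/mol to 92.5 kcal/mol. Eight of ten of the 223 steps of its class computed alike show a move between -2.2 kcal/mol and -0.2 kcal/mol, with a median of -0.8 kcal/mol: this step lies inside that span. The barrier at M06-2X/def2-TZVP with the class's median added came within 1.4 kcal/mol of the barrier at ωB97M-V/def2-TZVP in eight of ten or more of these steps: allow for as much on a next step of the class. For this step too the sum came within the allowance: 92.4 kcal/mol, 0.1 kcal/mol from its barrier at ωB97M-V/def2-TZVP; with nothing added the two barriers lie 0.7 kcal/mol apart; this step is one of the 223 steps counted.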